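I start with the groups beside the bond that turns. I want them named before any energy. Molecule A is `C(C)(c1n2c([c:8]([F:10])[c:4](-[c:7]3[cH:2]c(cc[c:1]3[CH3:3])C(NC3CC3)=O)[c:9](c2)[F:5])nn1)(C)C`. Next to the axis of molecule A, C9 bears a fluorine, C8 bears a fluorine, C1 bears a methyl group and C2 bears a hydrogen. C4 belongs to a fused ring system with a bridgehead nitrogen, and its triazole ring carries a tert-butyl group. C7 belongs to a benzene ring that carries a cyclopropyl amide further along. Molecule B is `c1c[c:18]([c:13]([cH:12]c1-c1c(OC(F)(F)F)cccc1)-[n:17]1[n:11]c(c[c:16]1[CH3:15])C(N)=O)F`. Of the four atoms beside the axis of molecule B, N11 is bare, C16 bears a methyl group, C12 bears a hydrogen and C18 bears a fluorine. N17 belongs to a pyrazole ring with a primary amide at its far carbon. C13 belongs to a benzene ring that carries another benzene ring with a trifluoromethoxy group. Those outer groups stay away from the axis, and I set them aside.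

Now I compare the moving parts. A benzene ring sits on each axis. In each the step is a turn around the bond that joins two aromatic rings, through the plane. At C7-C4 both ends are carbon, and the partner ring is fused. At N17-C13 the partner end is a pyrazole nitrogen. The origin of both energies and geometries is a neural network potential, OrbMol v2.

I walk molecule A through the turn. Which atoms meet at the top? At the top C1 of molecule A faces C8 and C2 faces C9. The twist about C7-C4 of molecule A reads 1° at the top, against about 60° at the outset and about 65° at the finish. At the top the dihedral angle C1-C7-C4-C9 of molecule A comes to 179°. I check the contacts next. On the edge where C1 of molecule A faces C8, the closest contact at the top is H3···F10 at 2.22 Å. On the edge where C2 of molecule A faces C9, the closest contact at the top is H2···F5 at 1.86 Å. Then I check the axis and the angle beside it. C7-C4 of molecule A moves from 1.49 Å through 1.52 Å at the top to 1.49 Å. The angle C7-C4-C9 of molecule A reads 123° at the top, against 121° at the outset and 121° at the finish. Now I am ready for the energy. Gas-phase electronic energy is meant, measured from the starting form. I read off a barrier of 20.7 kcal/mol for molecule A. A single starting conformer stands behind each barrier. The end of molecule A lies at 0.1 kcal/mol against the start, which counts as level. The potential approximates ωB97M-V with def2-TZVPD.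

Now I take the pyrazole side through the same walk. In the flat form of molecule B C16 lines up with C12, and N11 with C18. The twist about N17-C13 of molecule B reads 2° at the top, against about 65° at the outset and about 70° at the finish. At the top, where C16 of molecule B meets C12, H15···H12 is down to 2.01 Å. The turn about N17-C13 costs a 7.4 kcal/mol barrier for molecule B. The end of molecule B lies 1.1 kcal/mol above the start. Each molecule has a single computed saddle point here, and more may exist.

I set the barriers side by side. The barrier of molecule A is 13.3 kcal/mol higher than that of molecule B. Then I look back at the drawings. These are different molecules, so a gap in barrier need not come from the axis alone.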